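The forecaster had before it the drawn reactant `[CH:9]#[C:8][C@H:4]1C[O:1]1`, the drawn product `[CH+]=C=[C-]CO`, the list of bonds that change, and the method to be used. It had no energy, no length and no bond order from any calculation.

What do the structures say? The reactant is a three-membered ring of one oxygen and two carbons, and the ring carbon C4 carries the hydrogen H4 and an ethynyl group that begins at C8 and ends at C9. With the labels in place the step is `C1[O:1][C@H:4]1[C:8]#[CH:9]>>C([OH:1])[C-:4]=[C:8]=[CH+:9]`. The bond C4-H4 breaks, the bond C4-O1 breaks, and the bond O1-H4 forms. The ring is thereby opened, and the oxygen ends as the hydroxyl group of a chain. As drawn, the product bears a negative formal charge on C4 and a positive formal charge on C9, with C8 between them.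

How did the forecast reach its barrier? The forecaster reasoned that a species with separated charges would find no help in the absence of a medium. It concluded that the product should lie high above the reactant. The forecaster pictured the hydrogen passing through a cramped arrangement of three centres between two atoms that are themselves bonded, and it expected such a migration to be costly even without an unfavourable energy balance. The forecaster thought that the ethynyl group on C4 would ease the loss of H4 only slightly. A very high barrier was expected from these arguments.

How did it reach its picture of the saddle point? The forecaster argued that a step ending in a high-lying product should have a transition state like that product. It expected a late transition state, with C4-H4 stretched a good way and O1-H4 already rather short.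

Now the geometry from the calculation, beginning with the hydrogen and its new partner. The optimised saddle point has O1-H4 at 1.18 Å at the transition state, to be set beside O1-H4 at 0.97 Å at the product end of the path. On this distance, the blind forecast of 1.22 Å for O1-H4 at the transition state was 0.04 Å too long, which counts as a hit.

The bond that the hydrogen leaves comes next. It starts with C4-H4 at 1.10 Å at the reactant end of the path and is found with C4-H4 at 1.36 Å at the transition state. The forecast of 1.42 Å for C4-H4 was 0.06 Å too long, which counts as a hit.

What of the ring bond? The computed structures show C4-O1 at 1.43 Å at the reactant end of the path and C4-O1 at 1.83 Å at the transition state. The motion at the saddle point belongs to a single imaginary frequency of 1478i cm-1. Within that mode, of the stretching of the three forming and breaking bonds in the imaginary mode, O1-H4 makes up 55%, and of the stretching of the three forming and breaking bonds in the imaginary mode, C4-H4 makes up 44%. For the ring bond, of the stretching of the three forming and breaking bonds in the imaginary mode, C4-O1 makes up 1%.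

How far have the bonds come? A convention is needed here: charges are IAO charges and bond orders are Wiberg bond orders in the IAO basis, at B3LYP-D3(BJ)/def2-SVP. By this count O1-H4 has covered 51% of the way to its product bond order at the transition state, and C4-H4 has covered 55% of the way to its product bond order. For the pair that holds the hydrogen, at the transition state, C4-H4 and O1-H4 are about equally far along. As to the ring bond, C4-O1 has covered 38% of the way to its product bond order at the transition state. Over the whole set, on average the three forming and breaking bonds stand at 48% of their change in bond order. Regarding the place of the saddle point on the path, the blind forecast that the transition state would be late does not hold: the saddle point is central.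

How high is the climb? For the energies, the level is ωB97M-V/def2-TZVP//B3LYP-D3(BJ)/def2-SVP in the gas phase and the energies are given in electronic energy, unless something else is named; a barrier is counted from the minimum at the reactant end of the path. The two ends of the path are separated by a reaction energy of 45.8 kcal/mol in electronic energy between the minima at the two ends of the path at ωB97M-V/def2-TZVP//B3LYP-D3(BJ)/def2-SVP in the gas phase. The saddle point stands at a barrier of 68.3 kcal/mol in electronic energy above the minimum at the reactant end of the path at ωB97M-V/def2-TZVP//B3LYP-D3(BJ)/def2-SVP in the gas phase. Against that figure, the blind forecast of 78.0 kcal/mol for the barrier in electronic energy above the minimum at the reactant end of the path at ωB97M-V/def2-TZVP//B3LYP-D3(BJ)/def2-SVP in the gas phase was 9.7 kcal/mol too high.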